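`C=C[C:1](C(=O)OC)=[N+:9]=[N-:3].N#C[C:4](C#N)=[CH2:7]`

Two groups sit on C1 in the reaction as drawn, `C=C[C:1](C(=O)OC)=[N+:9]=[N-:3].N#C[C:4](C#N)=[CH2:7]>>C=C[C@@:1]1(C(=O)OC)[N:9]=[N:3][C:4](C#N)(C#N)[CH2:7]1`: a vinyl group and a methyl ester group, the ester attached through its carbonyl carbon. C1 is the carbon of the diazo unit in `C=C[C:1](=[N+:9]=[N-:3])C(=O)OC`, and that unit runs from C1 through the central nitrogen N9 to the terminal nitrogen N3. N9 carries the formal positive charge and N3 the formal negative charge, and neither nitrogen bears a substituent. In the alkene `[CH2:7]=[C:4](C#N)C#N`, a double bond joins C4 and C7. Both cyano groups sit on C4, each attached through its carbon, and C7 is a methylene end with two hydrogens and no further group. The step drawn here, read from left to right, is a 1,3-dipolar cycloaddition of a diazo compound to an alkene. Read from the labels, two bonds form. C1-C7 joins the carbon of the diazo unit to the methylene end of the alkene, and N3-C4 joins the terminal nitrogen to the carbon that bears the cyano groups. C1-N9 drops to a single bond, and C7-C4 drops to a single bond. Between N9 and N3 the drawing shows a double bond on both sides of the arrow, and the product carries no formal charge on either nitrogen. The product `C=C[C@:1]1(C(=O)OC)[CH2:7][C:4](C#N)(C#N)[N:3]=[N:9]1` contains a ring of five atoms, C1, N9, N3, C4 and C7, with the two nitrogens as neighbours. In this ring C1 has four different neighbours, namely the vinyl group, the ester group, N9 and C7, and it is drawn with a defined configuration. C4 has the two cyano groups, N3 and C7 as its neighbours. C7 stands between C1 and C4 as the methylene group of the ring and keeps its two hydrogens. The vinyl group, the ester group and both cyano groups appear unchanged in the product, each on the carbon that bore it in the reactants. At the saddle point the reacting atoms form a ring of five atoms, and the ester carbonyl group is s-trans to the reacting C1-N9 double bond. At B3LYP-D3(BJ)/def2-SVP in the gas phase: electronic energies, counted from the complex of the two partners; a bond's progress is the share made of its change in Wiberg bond order between the path's two ends. 16.3 kcal/mol is the barrier, -2.6 kcal/mol the reaction energy. The saddle point has C1-C7 at 2.01 Å (bond order 0.49) and N3-C4 at 2.40 Å (bond order 0.23). 39%: so far, on the mean, the two forming bonds have come at the saddle point; over 657 steps of the class, computed alike, the median is 34%, and the middle eight tenths run from 27% to 39%: this step lies at the upper edge of that span, within a point of its end. These steps split at their median reaction energy, -23.3 kcal/mol: the more downhill half has its saddle points at a median of 32%, the other half at 37%: in this class the bonds have come less far at the saddle points of the more downhill steps; this step is of the less downhill half. Three classes computed alike, in the order of their median reaction energies, each with that median and with the median of how far the bonds have come at its saddle points: a 1,3-dipolar cycloaddition of an azimine to an alkyne, 158 steps: -51.5 kcal/mol, 30%; this step's class, 657 steps: -23.3 kcal/mol, 34%; a loss of dihydrogen from a cyclohexa-1,4-diene to an arene, 45 steps: -3.4 kcal/mol, 47%. On a next step of this step's class allow for 7 points to either side of the class's median: eight of ten or more of its steps lie within that; less far the more downhill that next step is. For steps of this kind the more reliable ωB97M-V/def2-TZVP puts the reaction energy about 8 kcal/mol lower than B3LYP-D3(BJ)/def2-SVP does, which would make it about -11 kcal/mol for this step. At ωB97M-V/def2-TZVP the median reaction energy for this step's class would be about -31 kcal/mol in place of -23.3 kcal/mol.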